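How much does the barrier of this step depend on the level of theory I pick?

Let us begin with the drawing, `N#C[C:2]1(C#N)[CH2:5][N:7]1c1ccc(C2CCC2)cc1>>N#C[C-:2](C#N)[N+:7](c1ccc(C2CCC2)cc1)=[CH2:5]`, and with what sits on each reacting atom. C2 carries two cyano groups. C5 is a methylene end with two hydrogens. N7 carries a phenyl ring, and that ring bears a cyclobutyl group at the para position. On the left, C2, C5 and N7 are joined in a three-membered ring.

Now compare the right-hand side. C2-C5 breaks, and the ring is gone. N7-C5 rises to a double bond. N7 now has a formal positive charge, while C2, still holding both cyano groups, has a formal negative charge. The step drawn here, read from left to right, is a ring opening of an aziridine to an azomethine ylide.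

Your question needs a clear frame. The saddle point and the minima on both sides were optimised at B3LYP-D3(BJ)/def2-SVP, in the gas phase. Each other level here is a single point on those geometries. Two things are open. How high is the barrier at each level? And what sign does the reaction energy carry at each level?

Barriers are counted from the reactant at its lowest located minimum; unless something else is named they are given in electronic energy, in the gas phase, at B3LYP-D3(BJ)/def2-SVP. Let us take the shifts before the barriers themselves. Going from B3LYP-D3(BJ)/def2-SVP to B3LYP/6-31G(d)//B3LYP-D3(BJ)/def2-SVP, in electronic energy in the gas phase, raises the barrier, counted from the reactant at its lowest located minimum, by 1.1 kcal/mol. Turning to the second of the other levels, going from B3LYP-D3(BJ)/def2-SVP to ωB97X-D/6-311+G(d,p)//B3LYP-D3(BJ)/def2-SVP, in electronic energy in the gas phase, raises the barrier, counted from the reactant at its lowest located minimum, by 6.1 kcal/mol. For the third, going from B3LYP-D3(BJ)/def2-SVP to ωB97M-V/def2-TZVP//B3LYP-D3(BJ)/def2-SVP, in electronic energy in the gas phase, raises the barrier, counted from the reactant at its lowest located minimum, by 7.9 kcal/mol.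

With those shifts in hand, we can write down the barriers in the same order. The calculation starts this list with a barrier in electronic energy above the reactant at its lowest located minimum at B3LYP-D3(BJ)/def2-SVP in the gas phase that comes to 24.1 kcal/mol. Next comes a barrier in electronic energy above the reactant at its lowest located minimum at B3LYP/6-31G(d)//B3LYP-D3(BJ)/def2-SVP in the gas phase that comes to 25.2 kcal/mol. The list continues with a barrier in electronic energy above the reactant at its lowest located minimum at ωB97X-D/6-311+G(d,p)//B3LYP-D3(BJ)/def2-SVP in the gas phase that comes to 30.2 kcal/mol. It closes with a barrier in electronic energy above the reactant at its lowest located minimum at ωB97M-V/def2-TZVP//B3LYP-D3(BJ)/def2-SVP in the gas phase that comes to 32.1 kcal/mol.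

That leaves the second question, which concerns the two ends of the step and leaves the saddle point aside. Setting the right-hand structure against the left-hand one, the calculation arrives at a -2.1 kcal/mol reaction energy in electronic energy between the separate, relaxed molecules of the two sides at B3LYP-D3(BJ)/def2-SVP in the gas phase. Beside it stands a 0.2 kcal/mol reaction energy in electronic energy between the separate, relaxed molecules of the two sides at B3LYP/6-31G(d)//B3LYP-D3(BJ)/def2-SVP in the gas phase. The next entry is a 4.4 kcal/mol reaction energy in electronic energy between the separate, relaxed molecules of the two sides at ωB97X-D/6-311+G(d,p)//B3LYP-D3(BJ)/def2-SVP in the gas phase. The list ends with a 5.9 kcal/mol reaction energy in electronic energy between the separate, relaxed molecules of the two sides at ωB97M-V/def2-TZVP//B3LYP-D3(BJ)/def2-SVP in the gas phase.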